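In `CN(C)[NH:6]/[N:2]=[CH:4]\[CH2:3]C>>C[CH3:3].CN(C)[N:6]=[N+:2]=[CH-:4]`, C3 is the methylene carbon of an ethyl group, C4 is a carbon bearing one hydrogen and doubly bonded to N2, and N6 bears H6 and a dimethylamino group. What changes in this step is this: a carbon-hydrogen bond forms, a carbon-carbon bond breaks, a hydrogen-nitrogen bond breaks and a nitrogen-nitrogen single bond becomes a double bond; the class of this step holds steps that start from one molecule, taken from a public data set and computed anew, that share one pattern of such changes with it. For the class it counts which bonds change and which of them share an atom, nothing else in the molecule; no member has more than 10 non-hydrogen atoms. The reactant `C[CH2:3]/[CH:4]=[N:2]\[NH:6]N(C)C` is an open chain with no ring, and its three nitrogens lie in a row: N2, then N6, then the nitrogen of the dimethylamino group. N2 bears no hydrogen, and H6 is the one hydrogen on any nitrogen. C3 bears a methyl group and two hydrogens. The atoms N6, N2, C4 and C3 form a chain in the reactant, with H6 on N6 at one end of it. The former H6 is bonded to C3 in a product, so N6-H6 breaks and C3-H6 forms. C3-C4 breaks in the same step, which splits the one molecule into two, and N6-N2 rises to a double bond. The products are ethane, `C[CH3:3]`, in which C3 bears the former H6, and `[CH-:4]=[N+:2]=[N:6]N(C)C`, in which N2, with a formal positive charge, stands between double bonds to N6 and C4. C4 ends that chain with a formal negative charge, and N6 bears no hydrogen. Geometries from B3LYP-D3(BJ)/def2-SVP; on them electronic energies in the gas phase, barriers from the minimum at the reactant end of the path. At M06-2X/def2-TZVP this step's barrier is 89.8 kcal/mol, at ωB97M-V/def2-TZVP 89.3 kcal/mol: a move by -0.5 kcal/mol. Over 57 steps of the class, computed alike, that change has a median of 0.0 kcal/mol; its middle eight tenths run from -0.5 kcal/mol to +0.4 kcal/mol: this step lies at the lower edge of that span. A small median move, 0.0 kcal/mol: the allowance is what to mind; for a next step of this class computed alike, add the class's median to its barrier at M06-2X/def2-TZVP and allow 0.5 kcal/mol either way for the barrier at ωB97M-V/def2-TZVP: eight of ten or more of the counted steps lay inside. With nothing added this step's barrier at M06-2X/def2-TZVP lies 0.5 kcal/mol from the one at ωB97M-V/def2-TZVP; the class's median brings it to 89.8 kcal/mol, which is 0.5 kcal/mol off: within the allowance. This step is itself among the 57 steps counted.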